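`N#C[C@H:3]1[C:2](=O)[CH:9]=[C:7]1c1ccco1`

A cyano group and a hydrogen sit on C3, a furan ring sits on C7, a hydrogen sits on C9, and a carbonyl oxygen sits on C2, as the reaction shows: `N#C[C@H:3]1[C:2](=O)[CH:9]=[C:7]1c1ccco1>>N#C/[CH:3]=[C:7](/c1ccco1)[CH:9]=[C:2]=O`.

The step drawn here, read from left to right, is an electrocyclic ring opening of a cyclobutenone to a vinylketene.

The reactant is built on a four-membered ring made of carbon atoms alone, which contains one carbonyl group and one carbon-carbon double bond. Within that ring, C3 is bonded to both C2 and C7, while C9 joins C2 to C7, and C9-C7 is the double bond. C3 is drawn as a stereocentre with a defined configuration. The furan ring is attached to C7 through the carbon next to its oxygen. The product is an open chain that carries the furan ring as a substituent, and C2 is now the ketene carbon, double-bonded to C9 and to oxygen. C2-C3 breaks. No pair of atoms that was apart in the reactant becomes bonded in the product. C7-C3 rises to a double bond, C2-C9 rises to a double bond, and C9-C7 drops to a single bond. As drawn, the cyano group and the furan ring stand trans across the new C7-C3 double bond.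

Electronic energies in the gas phase are used throughout; by reaction energy is meant the difference between the minima at the two ends of the path; the geometries come from B3LYP-D3(BJ)/def2-SVP and stay the same at both levels.

For this step the calculation gives a reaction energy of -7.0 kcal/mol at B3LYP-D3(BJ)/def2-SVP and of -8.5 kcal/mol at B3LYP-D3(BJ)/def2-TZVP: the reaction energy shifts by -1.5 kcal/mol.

Within the class, over 127 counted steps, shifts run from -2.2 kcal/mol to -1.0 kcal/mol in eight cases of ten, with a median of -1.7 kcal/mol; this step, one of those counted, lies inside that span.

As to a further step of the class, the reaction energy at B3LYP-D3(BJ)/def2-TZVP is estimated as the one at B3LYP-D3(BJ)/def2-SVP less 1.7 kcal/mol, allowing 0.7 kcal/mol (how far that span reaches from its median); the margin is on the shift between the two levels alone, not on how accurate either level is.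

For this step the rule yields -7.0 kcal/mol less 1.7 kcal/mol, that is -8.7 kcal/mol; the calculation at B3LYP-D3(BJ)/def2-TZVP has -8.5 kcal/mol, a gap of 0.2 kcal/mol, inside the margin.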